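`S(Cc1ccccc1)c1nn2[c:7]([O-:1])c(cnc2n1)C(=O)OCC.[CH3:9][Cl:2]`

The bonds to watch are O1-C9, to be made, and C9-Cl2, to be broken, in `S(Cc1ccccc1)c1nn2[c:7]([O-:1])c(cnc2n1)C(=O)OCC.[CH3:9][Cl:2]>>c1c(C(=O)OCC)[c:7]([O:1][CH3:9])n2nc(SCc3ccccc3)nc2n1.[Cl-:2]`. The step is a substitution of halide by an aryloxide. On the substrate, O1 is the charged oxygen on ring carbon C7, the ring atom next to the carbon that bears the ester group. The chloromethane offers C9 with Cl2 attached. In the product, O1 carries the methyl group and Cl2 is chloride.

How high is the saddle point between these two sides? Is there one number for that height, or does it change with the kind of energy and with where the count begins?

All energies below come in the setting: gas-phase electronic energy, with barriers measured from the separated molecules, where nothing else is named. Energies and structures were computed with a neural network potential named OrbMol v2. For this pair of bond changes, the calculation returns a barrier of 18.8 kcal/mol, in electronic energy, above the separated molecules. The path was followed from a single initial conformer.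

Beside the bare electronic energy stands free energy, with its low modes handled after Grimme. Treating low modes that way places each vibration's entropy between that of a harmonic oscillator and that of a free rotor, closer to the rotor the softer the vibration, while zero-point energy and enthalpy stay harmonic. The barrier from the isolated molecules climbs by 12.2 kcal/mol when free energy (low modes after Grimme, 1 atm and 298 K) takes the place of electronic energy. The saddle point then stands at a barrier of 31.0 kcal/mol, in free energy, above the separated molecules.

Next comes the zero of the count. The substrate and the chloromethane can be taken as two molecules apart, or as a pair sitting together in one minimum ahead of the saddle point. Counting from the two partners' complex instead of the separate molecules adds 9.1 kcal/mol to the electronic barrier. Counted that way, the electronic figure is a barrier of 27.9 kcal/mol, in electronic energy, above the complex of both partners. The free-energy figure for the same saddle point is a barrier of 28.7 kcal/mol, in free energy, above the partners' complex. The potential was built to copy ωB97M-V with def2-TZVPD.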